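Frontier orbitals to begin with, for `CO[c:4]1o[cH:8][cH:7][cH:2]1.C[C:9](C(=O)C(F)(F)F)=[CH2:1]>>CO[C@:4]12O[C@H:8]([CH:7]=[CH:2]1)[C@:9](C)(C(=O)C(F)(F)F)[CH2:1]2`, where partner A is `CO[c:4]1[cH:2][cH:7][cH:8]o1`, which bears C2, C4, C7 and C8, and partner B is `[CH2:1]=[C:9](C)C(=O)C(F)(F)F`, which bears C1 and C9. The calculation places the HOMO of partner A at -5.5 eV at B3LYP-D3(BJ)/def2-SVP and the LUMO of partner A at 0.7 eV at B3LYP-D3(BJ)/def2-SVP. Turning to partner B, the orbitals are the HOMO of partner B at -7.8 eV at B3LYP-D3(BJ)/def2-SVP and the LUMO of partner B at -2.5 eV at B3LYP-D3(BJ)/def2-SVP. Which pairing of a filled orbital with an empty one has the narrower gap? The gap from the HOMO of partner B to the LUMO of partner A at B3LYP-D3(BJ)/def2-SVP, 8.5 eV, is larger than the gap from the HOMO of partner A to the LUMO of partner B at B3LYP-D3(BJ)/def2-SVP, 3.0 eV.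

As drawn, from left to right, this step is a Diels-Alder reaction.

Now the drawing. Two bonds form, C4-C1 and C8-C9. C1-C9 drops to a single bond, C4-C2 and C7-C8 each drop to a single bond, and C2-C7 rises to a double bond. The new bonds close a bridged product, with the ring oxygen joined to both C4 and C8. C4 carries the methoxy group, while C8 carries a hydrogen. On partner B, C1 is the methylene end, and C9 carries the methyl and trifluoroacetyl groups. So the two ends of each new bond are substituted differently. Open points for my notes: do the two new bonds advance evenly, which partner gives up electrons, and what does it cost to bend each partner into shape?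

Geometry at the saddle point comes next. The reacting atoms form a ring of six atoms there, and the arrangement is endo. The optimised structure has C4-C1 at 1.93 Å and C8-C9 at 2.47 Å at the transition state. For scale, the finished bonds are C4-C1 at 1.57 Å at the product end of the path and C8-C9 at 1.61 Å.

How far has each new bond come? Charges are IAO charges and bond orders are Wiberg bond orders in the IAO basis, at B3LYP-D3(BJ)/def2-SVP. The saddle point has a bond order of 0.53 for C4-C1 at the transition state and a bond order of 0.23 for C8-C9. C4-C1 has covered 56% of the way to its product bond order, and C8-C9 has covered 25% of the way to its product bond order. Along the path C8-C9 lags behind C4-C1. Where does the saddle point lie between the two ends? The two forming bonds have made 40% of their change in bond order on average at the transition state, and the saddle point is central. Is there any intermediate stop on the way? The path has a single stage.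

Which way does the electron density move? Partner A has given up 0.25 e of charge at the transition state, and partner B has taken up 0.25 e of charge at the transition state.

Next, the energies. Energies are given in free energy (low modes after Grimme, 1 M) at ωB97M-V/def2-TZVP//B3LYP-D3(BJ)/def2-SVP in the gas phase and a barrier is counted from the separated molecules, unless something else is named. What does bending each partner cost? The electronic distortion energy of partner B at B3LYP-D3(BJ)/def2-SVP in the gas phase, 15.3 kcal/mol, is smaller than that of partner A, 22.1 kcal/mol. Set against that cost is an electronic interaction energy of -26.6 kcal/mol between the two distorted partners at the transition state at B3LYP-D3(BJ)/def2-SVP in the gas phase.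

How high is the climb? The calculation gives a barrier that comes to 30.1 kcal/mol above the separated molecules, in free energy (low modes after Grimme, 1 M) at ωB97M-V/def2-TZVP//B3LYP-D3(BJ)/def2-SVP in the gas phase. Where does the step end? It closes with a 0.2 kcal/mol reaction energy between the separate, relaxed molecules of the two sides, in free energy (low modes after Grimme, 1 M) at ωB97M-V/def2-TZVP//B3LYP-D3(BJ)/def2-SVP in the gas phase.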